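`CC[C@H:6](COC(C)=O)[C:5](=O)[N:7]=[N+:2]=[N-:4]`

I read the left side first. C5 is a carbonyl carbon. It carries a double-bonded oxygen, and it carries an azide chain through N7. The chain runs from N7 through N2 to N4, with a formal plus charge on N2 and a formal minus charge on N4. The remaining neighbour of C5 is C6. C6 is a stereocentre. It bears a hydrogen, an ethyl group and a methylene group, and that methylene leads through an oxygen to an acetate ester.

Written out, the step is `CC[C@H:6](COC(C)=O)[C:5](=O)[N:7]=[N+:2]=[N-:4]>>CC[C@H:6](COC(C)=O)[N:7]=[C:5]=O.[N:2]#[N:4]`.

Now the right side. C6 is bonded to N7, and N7 is bonded to C5, which keeps its oxygen. That is an isocyanate group. N2 and N4 have left as a molecule of dinitrogen. The ethyl group, the hydrogen and the ester stay as drawn on both sides.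

I list the changes. C6-N7 forms. C6-C5 breaks. N7-N2 breaks. C5-N7 rises to a double bond. N2-N4 ends as a triple bond. So one bond forms and two break.

As drawn, from left to right, this step is a Curtius rearrangement.

I have three questions to settle. Where on the path does the transition state lie? How high is it? Do the bonds change together or one after the other?

I need the terms of the account now. Energies are given in electronic energy at B3LYP-D3(BJ)/def2-SVP in the gas phase, unless something else is named, and a barrier is counted from the minimum at the reactant end of the path. The bond orders are of Wiberg's kind, in the IAO basis and the charges are IAO charges.

Three distances are the ones to watch: the gap between C6 and N7, the bond between C6 and C5, and the bond between N7 and N2. I take a point close to the start of the stretch.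

In the calculation, 2% into the stretch of the path in which the bonds change, the electronic energy at B3LYP-D3(BJ)/def2-SVP in the gas phase stands at 14.0 kcal/mol above the minimum at the reactant end of the path; C6-N7 is 2.38 Å long (bond order 0.02), C6-C5 is 1.54 Å long (0.93), N7-N2 is 1.41 Å long (1.22).

Next I look for the top of the climb. The transition state comes at 24% of the stretch of the path in which the bonds change. Judged by how far the bond changes have come, the transition state is early.

Now its height. The calculation gives a barrier of 33.8 kcal/mol in electronic energy above the minimum at the reactant end of the path at B3LYP-D3(BJ)/def2-SVP in the gas phase. Beside it stands a barrier of 25.7 kcal/mol in electronic energy above the minimum at the reactant end of the path at ωB97M-V/def2-TZVP//B3LYP-D3(BJ)/def2-SVP in the gas phase.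

On to the sequence. Along the path the bonds change in one stage. Along the path C6-N7 lags behind N7-N2, and along the path C6-C5 lags behind N7-N2.

I want each bond's place on the path as well. N7-N2 is half changed at 16% of the stretch of the path in which the bonds change. For the two bonds at C6, C6-N7 is half changed at 53% of that stretch, and C6-C5 is half changed at 45% of that stretch.

I check the same question at the saddle point. N7-N2 is further along than C6-N7 at the transition state, and N7-N2 is further along than C6-C5 at the transition state.

Now I move beyond the saddle point and look again at C6, the atom between C5 and N7, and at the gap that has opened at N2.

74% into the stretch of the path in which the bonds change, the electronic energy at B3LYP-D3(BJ)/def2-SVP in the gas phase stands at 7.8 kcal/mol below the minimum at the reactant end of the path; C6-N7 is 1.71 Å long (bond order 0.72), C6-C5 is 2.00 Å long (0.15), N7-N2 is 2.53 Å long (0.01). The point at 74% of that stretch is not the path's end: its energy stands 39.5 kcal/mol above the minimum at the product end of the path. The whole step carries a reaction energy of -47.3 kcal/mol in electronic energy between the minima at the two ends of the path at B3LYP-D3(BJ)/def2-SVP in the gas phase. B3LYP-D3(BJ)/def2-SVP puts this step's reaction energy too high: on the same geometries ωB97M-V/def2-TZVP gives -55.0 kcal/mol.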